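Look at the groups on the reacting atoms in `O=C1CC[N+:2](=[CH2:5])[N-:1]1.C[Se][CH:6]=[CH2:4]>>C[Se][C@H:6]1[CH2:5][N:2]2CCC(=O)[N:1]2[CH2:4]1`: N1 sits next to a carbonyl carbon, and C6 carries the methylseleno group. The step drawn here, read from left to right, is a 1,3-dipolar cycloaddition of an azomethine imine to an alkene. What do you see in the azomethine imine? You see a five-membered ring of N1, N2, two methylene carbons and the carbonyl carbon, with a negative formal charge on N1 and a positive one on N2. C5, a methylene carbon outside that ring, is joined to N2 by a double bond. And the alkene? C4 is its methylene end, C6 its other carbon. Which bonds change, and between which atoms? C5-C6 forms and N1-C4 forms, while C5-N2 drops to a single bond and C6-C4 drops to a single bond. The product carries no formal charge on N1 or N2. A second five-membered ring closes, made of N1, N2, C5, C6 and C4, and you can see that it shares both nitrogens with the ring of the azomethine imine. C6 is a stereocentre in the product, drawn with one configuration. A solvent model enters by single points alone, on the geometries optimised in the gas phase; as its zero a barrier has the separated molecules; one level serves throughout, B3LYP-D3(BJ)/def2-SVP, and the energies are electronic. The barrier of this step is 7.8 kcal/mol in the gas phase, 10.3 kcal/mol in a conductor-like polarizable continuum model of toluene, a shift of +2.5 kcal/mol with the change of medium. Taking the 222 counted steps of the class together, this change of medium moves the barrier by +1.6 kcal/mol in the median; +0.8 kcal/mol to +2.6 kcal/mol covers eight of ten steps; this step belongs to those counted and lies within that span. For a further step that belongs to this class, its barrier in the gas phase plus 1.6 kcal/mol stands for the one in the conductor-like model of toluene, in most cases within 1.0 kcal/mol, the farthest that the span runs from its median; no error of a continuum model is in that margin, only the spread of the shift; with 1.0 kcal/mol of margin on 1.6 kcal/mol, eight cases of ten share the sign of the shift, while its size runs from +0.8 kcal/mol to +2.6 kcal/mol. With this step's own numbers the rule reads 7.8 kcal/mol plus 1.6 kcal/mol, or 9.4 kcal/mol; computed in the conductor-like model of toluene, the barrier is 10.3 kcal/mol, a distance of 0.9 kcal/mol, inside the margin; the barrier in the gas phase, left as it is, lies 2.5 kcal/mol from the value computed in the conductor-like model of toluene.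

How often such an estimate holds was counted on some computed cases of the class; for further cases it may hold less often.

This step's numbers are for its exo transition state, which lies above the endo one.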